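On the left of `CO[C:7](C(=[OH+])[C:1](OC)=[CH2:6])=[CH2:4]>>CO[C+:7]1C(O)=[C:1](OC)[CH2:6][CH2:4]1`, a methoxy group sits on C7 and another on C1, and each of these two carbons holds a methylene by a double bond: C4 on C7, and C6 on C1. The step drawn here, read from left to right, is a Nazarov cyclisation. The reactant is a chain of five carbons with C4 and C6 at its two ends and a protonated carbonyl group at its middle. The oxygen of that group carries a hydrogen and the formal positive charge, and its carbon is the one unlabelled carbon of the chain. Left and right of that carbon the drawing is the same: C7 and C1 are each bonded to it, each bears a methoxy group, and each has its double bond to a methylene. Both C4 and C6 bear two hydrogens and no other group. One bond forms in this step: C4-C6, between the two ends of the chain. C4-C7 drops to a single bond, and C1-C6 drops to a single bond. The product holds one five-membered ring, made of all five carbons of the chain. In it, C4 and C6 are the two methylene carbons of the ring, and C7 bears its methoxy group and now the formal positive charge. The oxygen on the unlabelled carbon is now a neutral hydroxyl group, and that carbon has a double bond to C1, which bears its methoxy group. Barriers from the reactant at its lowest located minimum, in electronic energy, in the gas phase, on geometries optimised at B3LYP-D3(BJ)/def2-SVP. This step's barrier is 18.2 kcal/mol at B3LYP/def2-SVP and 17.2 kcal/mol at B3LYP-D3(BJ)/def2-SVP: it moves by -1.0 kcal/mol. Of its class 133 steps are computed alike: for them that move has a median of -1.4 kcal/mol, and eight of ten lie between -2.2 kcal/mol and -0.6 kcal/mol: this step lies inside that span. Add the class's median to a barrier at B3LYP/def2-SVP: in eight of ten or more of these steps the sum lay within 0.8 kcal/mol of the barrier at B3LYP-D3(BJ)/def2-SVP; on a next step of the class allow for as much. For this step too the sum came within the allowance: 16.8 kcal/mol, 0.4 kcal/mol from its barrier at B3LYP-D3(BJ)/def2-SVP; taken as it is, the barrier at B3LYP/def2-SVP misses that at B3LYP-D3(BJ)/def2-SVP by 1.0 kcal/mol; this step is one of the 133 steps counted.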